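The bonds to be made in `CC(=O)N(C)[c:6]1[n:7][n:2][cH:3][n:1][n:9]1.[CH:5]#[CH:8]>>CC(=O)N(C)[C@:6]12[N:7]=[N:2][C@H:3]([N:1]=[N:9]1)[CH:8]=[CH:5]2` are C6-C5 and C3-C8. As drawn, from left to right, this step is a Diels-Alder reaction of an azine with an alkyne. The azine is a six-membered ring of four nitrogen atoms and two carbon atoms, running C6, N7, N2, C3, N1, N9. C6 carries an amide nitrogen, which bears a methyl group and an acetyl group; C3 carries one hydrogen. The alkyne has C5 and C8 joined by a triple bond, with one hydrogen on each carbon. No bond is drawn as broken. C6-N7, C6-N9, N2-C3 and N1-C3 each drop to a single bond, N7-N2 and N9-N1 each rise to a double bond, and C5-C8 becomes a double bond. The product `CC(=O)N(C)[C@:6]12[CH:5]=[CH:8][C@H:3]([N:2]=[N:7]1)[N:1]=[N:9]2` is bicyclic: C6 and C3 are bridgeheads linked by three two-atom bridges, N7-N2, N9-N1 and C5-C8. C6 now bears the amide nitrogen, C5, N7 and N9, and C3 bears its hydrogen, C8, N2 and N1. Geometries from B3LYP-D3(BJ)/def2-SVP; on them electronic energies in the gas phase, barriers from the separated molecules. From B3LYP/def2-SVP to B3LYP-D3(BJ)/def2-SVP this step's barrier goes from 22.2 kcal/mol to 14.5 kcal/mol: by -7.7 kcal/mol. Computed alike, 182 steps of its class show a median move of -9.1 kcal/mol; eight of ten are found in the span from -10.9 kcal/mol to -7.2 kcal/mol: this step lies inside that span. What carries over to a next step computed alike is the barrier at B3LYP/def2-SVP plus the class's median, with an allowance of 1.9 kcal/mol, as an estimate of the barrier at B3LYP-D3(BJ)/def2-SVP: among the steps counted the allowance covered eight of ten or more. If nothing is added, this step's barrier at B3LYP/def2-SVP is 7.7 kcal/mol off the one at B3LYP-D3(BJ)/def2-SVP; once the median is added the distance is 1.4 kcal/mol (the sum: 13.1 kcal/mol): within the allowance. This step is itself among the 182 steps counted.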